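Swap one group and leave everything else alone: `C[C:3](=[C:2]=O)C(C)C` carries an isopropyl group on C3, and `CO[C:3](C)=[C:2]=O` carries a methoxy group on that same atom. A methyl group stays on C3 in both, and the aldehyde `CCCC=O` is the partner each time. For the isopropyl member the whole change reads `CC(C)[C:3](C)=[C:2]=O.CCC[CH:5]=[O:8]>>CCC[C@@H:5]1[C@@:3](C)(C(C)C)[C:2](=O)[O:8]1`. The two new bonds are C3-C5 and C2-O8. C3-C2 drops to a single bond, and so does C5-O8. The product is a four-membered ring with one oxygen in it and a carbonyl group beside that oxygen. The swapped group therefore sits directly on an atom that gains a bond.

What does the swap do to the barrier? What does it do at the transition state, to the two new bonds and to the atoms that carry them?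

For the energies, what follows is electronic energy at ωB97M-V/def2-TZVP on geometries from B3LYP-D3(BJ)/def2-SVP in the gas phase wherever nothing else is named, with each barrier counted from the separated molecules. On the barrier itself, from the methoxy member to the isopropyl member the barrier in electronic energy above the separated molecules at ωB97M-V/def2-TZVP//B3LYP-D3(BJ)/def2-SVP in the gas phase goes up by 9.5 kcal/mol, from 15.4 kcal/mol to 24.9 kcal/mol.

Now to each transition state. Charges are IAO charges and bond orders are Wiberg bond orders in the IAO basis, at B3LYP-D3(BJ)/def2-SVP. The swapped group stands on C3, and the bond to ask about now is C3-C5. How far has it come in each member? By the bond orders in the calculation, the share of its change in bond order that C3-C5 has made at the transition state of the methoxy member, 21%, is smaller than that at the transition state of the isopropyl member, 31%. Along the path, the transition state is early in both members. What charge does C3 itself carry there? In the optimised structures, the charge on C3 at the transition state of the isopropyl member, -0.13 e, is more negative than that at the transition state of the methoxy member, 0.04 e. Then C2-O8, the other new bond, and C5, the atom that bonds to C3: how do they compare? The two members are about the same in the share of its change in bond order that C2-O8 has made and the charge on C5, all at the transition state.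

The step ends at `CCC[C@H]1OC(=O)[C@]1(C)C(C)C` for the isopropyl member and at `CCC[C@@H]1OC(=O)[C@@]1(C)OC` for the methoxy member. Between the two ends of the step, the reaction energy in electronic energy between the separate, relaxed molecules of the two sides at ωB97M-V/def2-TZVP//B3LYP-D3(BJ)/def2-SVP in the gas phase for the isopropyl member, -36.0 kcal/mol, is higher than that for the methoxy member, -43.3 kcal/mol. The geometry calculation has barriers of its own: the barrier in electronic energy above the separated molecules at B3LYP-D3(BJ)/def2-SVP in the gas phase for the isopropyl member, 21.4 kcal/mol, is higher than that for the methoxy member, 10.9 kcal/mol.

Two charges are left, at the two ends of C2-O8. On the oxygen, the charge on O8 at the transition state of the methoxy member, -0.40 e, is more positive than that at the transition state of the isopropyl member, -0.43 e. And at the carbon end, the charge on C2 at the transition state of the isopropyl member, 0.44 e, is more positive than that at the transition state of the methoxy member, 0.38 e. Which of these charges goes with the barrier in this pair?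

In this pair the lower barrier in electronic energy above the separated molecules at ωB97M-V/def2-TZVP//B3LYP-D3(BJ)/def2-SVP in the gas phase goes with the less positive charge on C2 at the transition state.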